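`c1cc([C+]([CH:8]=[CH2:9])[CH:2]=[CH2:7])co1>>c1cc(C2=[CH:2][CH2:7][CH2:9][CH+:8]2)co1`

`COC[C+]([CH:8]=[CH2:9])[CH:2]=[CH2:7]>>COCC1=[CH:2][CH2:7][CH2:9][CH+:8]1`

As drawn, from left to right, either reaction is a 4 pi electrocyclic ring closure of a pentadienyl cation.

Both the 3-furyl member and the methoxymethyl member rest on one core: a central carbon, unlabelled in the drawing and bearing the formal positive charge, with two vinyl arms attached. One arm runs through C2 to its methylene end C7, the other through C8 to its methylene end C9. In both reactions the same change takes place. The two methylene ends join, and C9-C7 forms as the new bond. No bond breaks as drawn. C2-C7 drops to a single bond. C9-C8 drops to a single bond. The bond from the central carbon to C2 is drawn double in the product, and the positive charge stands on C8. The one group that is changed is the third substituent of the central carbon. That carbon lies next to C2 and C8, and these two atoms separate it from C7 and C9. The 3-furyl member carries a furan ring there, attached through a ring carbon. The methoxymethyl member carries a methylene carbon that bears a methoxy group. Each product is a five-membered carbocyclic cation, with its substituent on a doubly bonded ring carbon.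

No structure is optimised anew for the other kind of energy: geometries and harmonic frequencies are those of B3LYP-D3(BJ)/def2-SVP; which barrier is the lower is said only for gaps over 1.0 kcal/mol; the level B3LYP-D3(BJ)/def2-SVP and the gas phase apply to every barrier here; the zero of both barriers is the reactant at its lowest located minimum; the zero-point-corrected energy is the electronic energy plus the zero-point energy of the harmonic vibrations. The 3-furyl member comes to a barrier of 16.1 kcal/mol in electronic energy, the methoxymethyl member to one of 8.6 kcal/mol; the gap is 7.5 kcal/mol, and the lower barrier is the methoxymethyl member's. In the zero-point-corrected energy the barrier is 15.4 kcal/mol for the 3-furyl member and 8.4 kcal/mol for the methoxymethyl member; the gap is 7.0 kcal/mol, and the lower barrier is the methoxymethyl member's. Going from electronic energy to the zero-point-corrected energy, the barrier of the 3-furyl member moves by -0.7 kcal/mol, that of the methoxymethyl member by -0.2 kcal/mol; the gap, the methoxymethyl member's barrier less the 3-furyl member's, goes from -7.5 kcal/mol to -7.0 kcal/mol: a move of 0.5 kcal/mol. With 44 pairs of 31 reactions of this class counted, the same change of the kind of energy moves a barrier by 0.6 kcal/mol in the median and a pair's gap by 0.1 kcal/mol, sizes without sign; eight of ten gaps move by 0.3 kcal/mol or less; counted over the 39 pairs whose gap is called in electronic energy: the same order in the zero-point-corrected energy in 39, the other order in none, too close to call in none; the count takes in this pair too. With a further pair of the class in view, the gap in the zero-point-corrected energy is usually found within 0.3 kcal/mol of the gap in electronic energy; a single barrier is another matter: its median move, 0.6 kcal/mol, is at least twice the gap's, 0.1 kcal/mol; these numbers leave aside how near the harmonic treatment comes to the truth. For this pair the gap's move is 0.5 kcal/mol: beyond the 0.3 kcal/mol that covers eight cases of ten; the pair's order holds: the methoxymethyl member has the lower barrier in electronic energy and in the zero-point-corrected energy.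

How often such an estimate holds was counted on some computed cases of the class; for further cases it may hold less often.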